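The forecaster could see the two drawn structures, the list of bonds that change, and what was being asked. It could see no length, no bond order and no energy. The reactant is `C[C:2](=[O:8])[CH2:5][CH:9]=O`, a ketone whose carbonyl carbon C2 carries a methyl group and the methylene carbon C5, and C5 in turn carries the formyl carbon C9. The product is `C[C:2]([O:8][CH:9]=O)=[CH2:5]`. Set side by side, the drawings show what has to change. C5-C9 breaks. O8-C9 forms. C2-O8 drops to a single bond, and C2-C5 rises to a double bond. The formyl group sits on carbon in the reactant and on oxygen in the product, and the reacting atoms C2, C5, C9 and O8 form a ring of four atoms at the transition state.

From the structures alone, the forecaster reasoned that a four-centre migration of this kind should be costly. It reasoned that the migrating carbon is an acyl carbon with a low empty orbital, and that a lone pair on the ketone oxygen could reach that orbital while the old carbon-carbon bond was still partly there. The forecaster expected this to make the shift cheaper than the same shift of an alkyl group. It also expected the tight ring and the loss of the ketone double bond to keep the barrier from coming down much. For the geometry, the forecaster argued that the small ring should tie the two partial bonds to one another, so that both would be stretched to a like degree. It judged that each of the two would stand about in the middle between its bonded and its unbonded value, and it guessed a central transition state.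

Bond orders (Wiberg, IAO basis) and IAO charges are ours, at B3LYP-D3(BJ)/def2-SVP on the geometries of the data set of Grambow, Pattanaik and Green, as is any energy named at that level. The saddle point and the energies at ωB97X-D3/def2-TZVP are that set's own: electronic energies in the gas phase, each side as the set optimised it. The set checked that the motion of the imaginary mode fits the bonds that change, and it reports no path followed down from the saddle point.

The geometry comes before the energies. In the reactant the bond that has to go is an ordinary single bond, with C5-C9 at 1.51 Å in the reactant. The optimised saddle point has C5-C9 at 2.00 Å at the transition state. On that carbon-carbon distance, the forecast of 1.95 Å for C5-C9 was 0.05 Å too short, which counts as a hit. The new bond to oxygen can be read against its final value, O8-C9 at 1.34 Å in the product. At the saddle point the calculation finds O8-C9 at 1.71 Å at the transition state. The forecast of 1.75 Å for O8-C9 was 0.04 Å too long, which counts as a hit.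

Lengths are one measure and bond orders another. The formyl carbon is tied to both neighbours in the ring, with an O8-C9 bond order of 0.52 and a C5-C9 bond order of 0.42. The other two ring bonds show a C2-C5 bond order of 1.33 and a C2-O8 bond order of 1.34. Expressed as shares of the whole change, O8-C9 has made 47% of its change in bond order, and C5-C9 has made 58% of its change in bond order. As for the pair, on average the two forming and breaking bonds stand at 53% of their change in bond order. Regarding the position of the saddle point, the blind forecast that the transition state would be central holds: this is a central transition state.

The charges at the three atoms that trade partners can be set beside one another as well. The migrating carbon carries 0.27 e on C9 in the reactant and 0.35 e on C9 at the transition state. The carbon it leaves has -0.36 e on C5 in the reactant and -0.44 e on C5 at the transition state. The oxygen that receives it shows -0.40 e on O8 in the reactant and -0.40 e on O8 at the transition state. The saddle point itself has a single imaginary frequency of 768i cm-1.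

That leaves the energies. Between the two isomers the data set has a reaction energy of 4.1 kcal/mol. For the way back it has a reverse barrier of 51.7 kcal/mol above the product. In the forward direction the formyl shift has a barrier above the reactant that comes to 55.8 kcal/mol. Against that figure, the blind forecast of 60.0 kcal/mol for the barrier was 4.2 kcal/mol too high.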